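Start with what sits where in `COC(=O)C[N-:8]/[N+:3](C)=[N:4]/C.FC(F)(F)[C:5]#[CH:6]>>COC(=O)C[N:8]1[N:3](C)[N:4](C)[CH:6]=[C:5]1C(F)(F)F`. The first partner is a chain of three nitrogens. Its outer atom N8 carries the formal minus charge and a methylene group, and that methylene leads on to a methyl ester. The middle atom N3 carries the formal plus charge and a methyl group. The other outer atom, N4, carries a methyl group of its own and is joined to N3 by a double bond. The second partner is a terminal alkyne: C6 carries the lone hydrogen, and C5 carries the trifluoromethyl group.

Now follow the atoms into the product. N8 ends up on C5, the carbon with the trifluoromethyl group, and N4 ends up on C6, the carbon with the hydrogen. Walk round the product from N8 through N3, N4, C6 and C5 and back to N8, and you have counted a five-membered ring. The drawing fixes the orientation too: the arm with the ester and the trifluoromethyl group stand on neighbouring ring atoms, while the two methyl groups stay on N3 and N4, also neighbours. All three nitrogens are neutral as drawn in the product, so the formal charges of the chain are gone. The alkyne survives as a ring double bond, with the hydrogen still on C6. Nothing leaves and no hydrogen moves: every atom of both partners is in the product, and both new bonds belong to the same step.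

How high is the barrier of this step?

No structure was relaxed in a solvent: each number there rests on single points at the gas-phase geometries and is set against the gas phase; energies are electronic, at B3LYP-D3(BJ)/def2-SVP, the barrier counted from the complex of the two partners; 0.5 kcal/mol or less counts as about the same. The calculation puts this ring closure at a barrier of 13.4 kcal/mol in the gas phase. Acetonitrile lowers the barrier by 1.7 kcal/mol in the conductor-like model and lowers it by 2.4 kcal/mol in SMD. Toluene lowers the barrier by 0.9 kcal/mol in the conductor-like model and lowers it by 1.1 kcal/mol in SMD. In the conductor-like model the barrier comes out 0.8 kcal/mol lower in acetonitrile than in toluene. Charges are IAO charges. The labelled atoms are the three chain nitrogens N8, N3 and N4 and the two alkyne carbons C5 and C6: N4-C6 and N8-C5 form, N4-N3 drops to a single bond, and C6-C5 goes from a triple bond to a double bond. Signs aside, the labelled atoms bear 0.20 e less charge at the transition state than at the reactant end of the path. In every 100 steps computed alike whose labelled atoms bear over 0.10 e less charge, signs aside, at the transition state, acetonitrile in the conductor-like model lowers the barrier in 31, raises it in 34 and leaves it about the same in 35: this step belongs to the 31 with the lower barrier; in SMD acetonitrile lowers this step's barrier.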